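The first thought on seeing `C[C:3](=O)[O-:7].Cc1ccc([CH2:6][Br:8])cc1>>Cc1ccc([CH2:6][O:7][C:3](C)=O)cc1.[Br-:8]` goes to the two atoms that meet: the anionic oxygen O7 and the methylene carbon C6, which bears bromine. As drawn, from left to right, this step is a bimolecular nucleophilic substitution of an alkyl halide by an anion. In these structures, partner A is `C[C:3](=O)[O-:7]`, which bears C3 and O7, and partner B is `Cc1ccc([CH2:6][Br:8])cc1`, which bears C6 and Br8. In partner A, C3 carries a methyl group, a doubly bonded oxygen and O7, and O7 bears the formal negative charge. In partner B, C6 stands between Br8 and a six-membered ring, and the para position of that ring holds a methyl group. O7-C6 forms and C6-Br8 breaks in the same step.

The forecaster pictured O7 arriving at C6 from the side opposite to bromine. It reasoned that the ring would stabilise a partial positive charge developing at C6. It reasoned that the para methyl group would add a little further donation, and it expected both effects to lower the barrier relative to a simple alkyl bromide. The forecaster judged acetate to be a moderately hard, delocalized anion of modest nucleophilicity, and it expected the barrier to stay above that of a softer or more localized anion. It thought that the medium would solvate the carboxylate weakly and keep it reasonably reactive. The forecaster thought bromide a good leaving group, and it expected the continuum to accommodate its charge. The forecaster inferred a single estimate for the barrier above the complex of the two partners.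

For the geometry, the forecaster pictured a transition state roughly symmetric in bond orders. It expected the bond to bromine to be stretched somewhat beyond its normal length, and it expected the forming carbon-oxygen bond to be still long. It reasoned that the oxygen should have no full bond to C6 at that point. The forecaster concluded that bond making and bond breaking should be equally complete. It judged that the incoming and outgoing groups should share the charge, and it concluded that the transition state would be central.

The computed orbitals of the two partners come next. The gap from the HOMO of partner A to the LUMO of partner B at B3LYP-D3(BJ)/ma-def2-SVP (with p functions on hydrogen), 4.7 eV, is smaller than the gap from the HOMO of partner B to the LUMO of partner A at B3LYP-D3(BJ)/ma-def2-SVP (with p functions on hydrogen), 7.2 eV. The saddle point connecting the two ends of the path has a single imaginary frequency of 283i cm-1 and an angle O7-C6-Br8 of 162° at the transition state. Of the stretching of the two forming and breaking bonds in the imaginary mode, O7-C6 makes up 55%.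

The breaking bond is the next question. The optimised structures have C6-Br8 measuring 2.03 Å at the reactant end of the path and C6-Br8 measuring 2.52 Å at the transition state. The forecast of 2.45 Å for C6-Br8 was 0.07 Å too short, which counts as a hit. For the forming bond, the calculation has O7-C6 measuring 1.45 Å at the product end of the path and O7-C6 measuring 2.33 Å at the transition state. The forecast of 2.05 Å for O7-C6 was 0.28 Å too short.

How far have the bonds come at the saddle point? Here the charges are IAO charges and the bond orders are of Wiberg's kind, in the IAO basis, at B3LYP-D3(BJ)/ma-def2-SVP (with p functions on hydrogen). The structure there has a bond order of 0.18 for O7-C6 at the transition state and a bond order of 0.45 for C6-Br8. Within the acetate unit, the same point has a bond order of 1.42 for C3-O7. Expressed as progress, O7-C6 has covered 20% of the way to its product bond order, and C6-Br8 has covered 51% of the way to its product bond order. On average the two forming and breaking bonds stand at 36% of their change in bond order. On the overall character of the saddle point, the blind forecast that the transition state would be central does not hold: this is an early transition state. At the transition state, C6-Br8 is further along than O7-C6. The forecast that bond making and bond breaking would be equally complete therefore does not hold.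

The charges on the two end atoms give a further view of the same point. The bromine end shows -0.17 e on Br8 at the reactant end of the path against -0.63 e on Br8 at the transition state. The attacking oxygen shows -0.74 e on O7 at the reactant end of the path against -0.63 e on O7 at the transition state. Across the two partners, partner A has given up 0.19 e of charge at the transition state, and partner B has taken up 0.19 e of charge at the transition state.

The energies remain. Unless something else is named, an energy here is an electronic energy at ωB97M-V/def2-TZVP on geometries from B3LYP-D3(BJ)/ma-def2-SVP (with p functions on hydrogen) in a conductor-like polarizable continuum model of acetonitrile, and a barrier is counted from the complex of the two partners; the geometries were optimised in that medium too. The step as a whole comes to a -22.4 kcal/mol reaction energy in electronic energy between the minima at the two ends of the path at ωB97M-V/def2-TZVP//B3LYP-D3(BJ)/ma-def2-SVP (with p functions on hydrogen) in a conductor-like polarizable continuum model of acetonitrile. The continuum has its own share in the climb: going from the gas phase to a conductor-like polarizable continuum model of acetonitrile at B3LYP-D3(BJ)/ma-def2-SVP (with p functions on hydrogen), both on the geometries optimised in a conductor-like polarizable continuum model of acetonitrile, in electronic energy, raises the barrier, counted from the complex of the two partners, by 8.3 kcal/mol. Across the functionals, keeping the structures of the saddle point and of the minima on both sides as B3LYP-D3(BJ)/ma-def2-SVP (with p functions on hydrogen) gave them, the barrier in electronic energy above the complex of the two partners in a conductor-like polarizable continuum model of acetonitrile is 9.5 kcal/mol at B3LYP-D3(BJ)/ma-def2-SVP (with p functions on hydrogen), 8.3 kcal/mol at B3LYP-D3(BJ)/def2-TZVP, 14.0 kcal/mol at M06-2X/def2-TZVP, 11.5 kcal/mol at PBE0-D3(BJ)/def2-TZVP and 13.5 kcal/mol at ωB97M-V/def2-TZVP. The blind forecast of 17.0 kcal/mol for the barrier in electronic energy above the complex of the two partners at ωB97M-V/def2-TZVP//B3LYP-D3(BJ)/ma-def2-SVP (with p functions on hydrogen) in a conductor-like polarizable continuum model of acetonitrile was 3.5 kcal/mol too high.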